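What sits on the atoms that react, and what can be said before any energy is known? The step as drawn is `C[S@:1](=[O:6])[C:4](C)(C)[CH2:2]CCC#N>>C[S:1][OH:6].C[C:4](C)=[CH:2]CCC#N`. S1 carries a methyl group and O6, and it is joined to C4. C4 bears two methyl groups and is bonded to C2. C2 carries H2 and a chain of two methylene groups that ends in the cyano group.

The step drawn here, read from left to right, is a sulfoxide syn elimination.

Set the two sides against each other and the drawn changes can be named: H2-O6 is a new bond, H2-C2 breaks and C4-S1 breaks. C2-C4 rises to a double bond, and S1-O6 drops to a single bond. One molecule on the right holds S1, O6 and H2; the other holds C2, C4 and the cyano group.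

The drawing gives no energy, and a sceptic has three things to ask. How high does the saddle point lie above the reactant? How much energy separates the two sides? How far does each answer differ from one level to another? The saddle point and the minima on both sides were optimised at B3LYP-D3(BJ)/def2-SVP in the gas phase, and every other level here is a single point on those geometries.

Unless the sentence names something else, read every energy as electronic energy at B3LYP-D3(BJ)/def2-SVP in the gas phase and every barrier as measured from the reactant at its lowest located minimum. Start with the level at which the geometries were found, where the calculation finds a barrier of 22.6 kcal/mol above the reactant at its lowest located minimum, in electronic energy at B3LYP-D3(BJ)/def2-SVP in the gas phase. For the two sides, the answer is a reaction energy that comes to 11.1 kcal/mol between the separate, relaxed molecules of the two sides, in electronic energy at B3LYP-D3(BJ)/def2-SVP in the gas phase.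

What has to be known next is the outcome of a change of basis set alone. That single point brings a barrier of 26.0 kcal/mol above the reactant at its lowest located minimum, in electronic energy at B3LYP-D3(BJ)/6-31G(d)//B3LYP-D3(BJ)/def2-SVP in the gas phase. Its answer for the two sides is a reaction energy that comes to 14.2 kcal/mol between the separate, relaxed molecules of the two sides, in electronic energy at B3LYP-D3(BJ)/6-31G(d)//B3LYP-D3(BJ)/def2-SVP in the gas phase. Set against B3LYP-D3(BJ)/def2-SVP, B3LYP-D3(BJ)/6-31G(d)//B3LYP-D3(BJ)/def2-SVP raises the barrier, counted from the reactant at its lowest located minimum, by 3.4 kcal/mol; both barriers are in electronic energy in the gas phase.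

The next single point keeps that basis set and leaves out the dispersion correction. Here the saddle point comes with a barrier of 25.0 kcal/mol above the reactant at its lowest located minimum, in electronic energy at B3LYP/6-31G(d)//B3LYP-D3(BJ)/def2-SVP in the gas phase. The two sides stand at a reaction energy that comes to 5.6 kcal/mol between the separate, relaxed molecules of the two sides, in electronic energy at B3LYP/6-31G(d)//B3LYP-D3(BJ)/def2-SVP in the gas phase. Set against B3LYP-D3(BJ)/def2-SVP, B3LYP/6-31G(d)//B3LYP-D3(BJ)/def2-SVP raises the barrier, counted from the reactant at its lowest located minimum, by 2.4 kcal/mol; both barriers are in electronic energy in the gas phase.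

One question remains: what comes from another functional and another basis set at once? That single point yields a barrier of 30.7 kcal/mol above the reactant at its lowest located minimum, in electronic energy at PBE0-D3(BJ)/def2-TZVP//B3LYP-D3(BJ)/def2-SVP in the gas phase. For the two sides it yields a reaction energy that comes to 20.3 kcal/mol between the separate, relaxed molecules of the two sides, in electronic energy at PBE0-D3(BJ)/def2-TZVP//B3LYP-D3(BJ)/def2-SVP in the gas phase. Set against B3LYP-D3(BJ)/def2-SVP, PBE0-D3(BJ)/def2-TZVP//B3LYP-D3(BJ)/def2-SVP raises the barrier, counted from the reactant at its lowest located minimum, by 8.1 kcal/mol; both barriers are in electronic energy in the gas phase.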